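I start with the drawing: `N#CC[C:10](CC#N)=[S:8].CC(C)[C:1](=[O:7])[O:3][OH:2]>>N#CC[C:10](CC#N)=[S:8]=[O:2].CC(C)[C:1]([OH:7])=[O:3]`. On the left stand two molecules. In the thiocarbonyl compound, C10 carries S8 through a double bond. Two methylene groups sit on C10, and each of them ends in a cyano group. S8 has no neighbour other than C10. In the peracid, C1 carries an isopropyl group and the carbonyl oxygen O7. C1 also carries O3, O3 carries O2, and O2 carries H2. I read that as a chain: O7, C1, O3, O2, H2.

On the right, O2 sits on S8 and the former H2 sits on O7. I go through it atom by atom. O2 starts with two neighbours, O3 and H2, and ends with S8 alone. H2 starts on O2 and ends on O7. O3 starts between C1 and O2 and ends on C1 alone. That settles the list. S8-O2 forms. H2-O7 forms. O2-H2 breaks. O2-O3 breaks. I count two bonds formed and two broken. In the acid on the right, C1-O7 drops to a single bond, and O3-C1 rises to a double bond. The isopropyl group, the methylene groups and the cyano groups are drawn the same on both sides.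

The step drawn here, read from left to right, is an oxidation of a thiocarbonyl compound at sulfur to a sulfine (a thiocarbonyl oxide) by a peracid.

I fix my terms now. Unless the sentence names something else, read every energy as electronic energy at B3LYP-D3(BJ)/def2-SVP in the gas phase and every barrier as measured from the complex of the two partners. Charges are IAO charges and bond orders are Wiberg bond orders in the IAO basis.

Now I walk the path. I look at S8, O2 and O3, and at H2 on O2.

23% into the stretch of the path in which the bonds change, the electronic energy at B3LYP-D3(BJ)/def2-SVP in the gas phase stands at 17.2 kcal/mol above the complex of the two partners; S8-O2 is 2.34 Å long (bond order 0.20), H2-O7 is 1.67 Å long (0.13), O2-H2 is 1.00 Å long (0.72), O2-O3 is 1.60 Å long (0.77).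

Next comes the top of the climb. Where does the transition state lie? The transition state lies at 49% of the stretch of the path in which the bonds change.

How high does it stand? The calculation gives a barrier of 21.7 kcal/mol at B3LYP-D3(BJ)/def2-SVP in the gas phase, in electronic energy, above the complex of the two partners. Beside it I set a barrier of 30.0 kcal/mol at ωB97M-V/def2-TZVP//B3LYP-D3(BJ)/def2-SVP in the gas phase, in electronic energy, above the complex of the two partners.

How far have the four bonds moved by that point? The four forming and breaking bonds have made 30% of their change in bond order at the transition state, on average: by that measure (under 40% early, over 60% late) it is early; where it lies on the way, in per cent of the stretch, is another measure.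

Do S8-O2, O2-O3, O2-H2 and H2-O7 change together or one after the other? Along the path O2-H2 lags behind O2-O3, and along the path H2-O7 lags behind O2-O3. Along the path H2-O7 and O2-H2 change together. Along the path the bonds change in one stage.

I move on to H2 and its two oxygens, O2 and O7.

74% into the stretch of the path in which the bonds change, the electronic energy at B3LYP-D3(BJ)/def2-SVP in the gas phase stands at 15.4 kcal/mol above the complex of the two partners; S8-O2 is 1.82 Å long (bond order 0.84), H2-O7 is 1.45 Å long (0.29), O2-H2 is 1.11 Å long (0.57), O2-O3 is 2.10 Å long (0.20). From the point at 74% of that stretch the energy has 55.9 kcal/mol yet to fall to the minimum at the product end of the path. The step as a whole has a -40.5 kcal/mol reaction energy at B3LYP-D3(BJ)/def2-SVP in the gas phase, in electronic energy, between the minima at the two ends of the path. A basis as small as def2-SVP describes oxidised sulfur poorly. On the same geometries the more reliable ωB97M-V/def2-TZVP gives this step a reaction energy of -50.2 kcal/mol.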